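Start from the drawing, `C[C:2](=[CH2:9])[C:3](F)=[CH2:7].C/[N:8]=[CH:1]/C1OCCO1>>C[C:2]1=[C:3](F)[CH2:7][N:8](C)[C@@H:1](C2OCCO2)[CH2:9]1`, and from the groups on the reacting atoms. In the carbon chain of the first molecule, C2 carries a methyl group and C3 carries the fluorine, while C7 and C9 are plain methylene ends. In the second molecule, C1 and N8 are the two ends of the double bond. N8 carries a methyl group, and C1 carries one hydrogen and a five-membered ring with two oxygens.

As drawn, from left to right, this step is a hetero-Diels-Alder reaction of a diene with a heterodienophile.

Two bonds form, C9-C1 and C7-N8, and a six-membered ring closes through C2, C3, C7, N8, C1 and C9. C2-C3 rises to a double bond. C9-C2 and C3-C7 each drop to a single bond, and C1-N8 drops to a single bond too.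

The saddle point and the minima on both sides were optimised at B3LYP-D3(BJ)/def2-SVP. At the saddle point the reacting atoms form a ring of six atoms, and the shape is exo. Every other level here is a single point on those geometries.

Questions to keep open: how high is the barrier at the geometry's own level, how far does that number differ at the other two levels, and what happens to the reaction energy?

The level is B3LYP-D3(BJ)/def2-SVP in the gas phase, the energies are given in electronic energy and a barrier is counted from the separated molecules, unless something else is named. On that footing the step has a 14.3 kcal/mol barrier at B3LYP-D3(BJ)/def2-SVP in the gas phase, in electronic energy, above the separated molecules. For the reaction as a whole, the calculation finds a -36.4 kcal/mol reaction energy at B3LYP-D3(BJ)/def2-SVP in the gas phase, in electronic energy, between the separate, relaxed molecules of the two sides.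

The next level keeps the basis set of the geometry's own level and changes the functional. Its single point on the saddle point gives an 18.2 kcal/mol barrier at ωB97X-D/def2-SVP//B3LYP-D3(BJ)/def2-SVP in the gas phase, in electronic energy, above the separated molecules. The minima on both sides come out with a -43.4 kcal/mol reaction energy at ωB97X-D/def2-SVP//B3LYP-D3(BJ)/def2-SVP in the gas phase, in electronic energy, between the separate, relaxed molecules of the two sides. Set against the starting level, in electronic energy in the gas phase, the change from B3LYP-D3(BJ)/def2-SVP to ωB97X-D/def2-SVP//B3LYP-D3(BJ)/def2-SVP raises the barrier, counted from the separated molecules, by 3.9 kcal/mol.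

The remaining level differs from the geometry's own in both functional and basis set. On the same saddle point, the computed result is a 23.1 kcal/mol barrier at ωB97M-V/def2-TZVP//B3LYP-D3(BJ)/def2-SVP in the gas phase, in electronic energy, above the separated molecules. For the two sides of the reaction, this single point yields a -35.2 kcal/mol reaction energy at ωB97M-V/def2-TZVP//B3LYP-D3(BJ)/def2-SVP in the gas phase, in electronic energy, between the separate, relaxed molecules of the two sides. Again set against the starting level, in electronic energy in the gas phase, the change from B3LYP-D3(BJ)/def2-SVP to ωB97M-V/def2-TZVP//B3LYP-D3(BJ)/def2-SVP raises the barrier, counted from the separated molecules, by 8.8 kcal/mol.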